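Which groups sit on the reacting atoms of `C[N:9]=[N+:8]=[N-:4].Fc1ccc(C[C:5]#[CH:6])cc1>>C[n:9]1[n:8][n:4][cH:6][c:5]1Cc1ccc(F)cc1`? A methyl group sits on N9 at one end of the azide, while N4 at the other end carries no substituent. C6 of the alkyne bears a hydrogen. C5 bears a methylene group, and behind it stands a benzene ring with a fluorine at its far end.

As drawn, from left to right, this step is a 1,3-dipolar cycloaddition of an azide to an alkyne.

What must change? Two bonds form, N9-C5 and N4-C6, and the product has a ring of five atoms. The methyl group and the methylene group stand on neighbouring atoms of that ring.

How high should the barrier be? The forecaster reasoned that the methylene would insulate the benzene ring from the triple bond. It thought the fluorine too remote to change the alkyne. The forecaster assumed that the azide would be a plain one without activation. An unactivated dipole meeting an unactivated alkyne should face the ordinary barrier of that pairing. The neighbouring methyl and methylene should add a bit to it.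

How much energy should the step release? The forecaster reasoned that two pi bonds would be traded for two new single bonds. It argued that the triple bond would be a high-energy reactant. The finished triazole ring should add stabilisation, and the step should run strongly downhill.

What does the calculation say of the barrier? What follows is electronic energy at ωB97M-V/def2-TZVP on geometries from B3LYP-D3(BJ)/def2-SVP in the gas phase, with each barrier counted from the separated molecules, wherever nothing else is named. The climb comes out as an 18.1 kcal/mol barrier at ωB97M-V/def2-TZVP//B3LYP-D3(BJ)/def2-SVP in the gas phase, in electronic energy, above the separated molecules. The blind forecast of 26.0 kcal/mol for the barrier in electronic energy above the separated molecules at ωB97M-V/def2-TZVP//B3LYP-D3(BJ)/def2-SVP in the gas phase lies 7.9 kcal/mol over the calculated value.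

How much does that number depend on the level? One set of structures, the saddle point and the minima on both sides as optimised at B3LYP-D3(BJ)/def2-SVP, gives a barrier in electronic energy above the separated molecules in the gas phase of 12.0 kcal/mol at B3LYP-D3(BJ)/def2-SVP, 15.9 kcal/mol at M06-2X/6-31G(d), 11.8 kcal/mol at PBE0-D3(BJ)/def2-SVP, 15.8 kcal/mol at ωB97X-D/def2-SVP and 18.1 kcal/mol at ωB97M-V/def2-TZVP. Taking the level of the geometry as the reference, from B3LYP-D3(BJ)/def2-SVP to M06-2X/6-31G(d)//B3LYP-D3(BJ)/def2-SVP the barrier, counted from the separated molecules, rises by 3.9 kcal/mol; both barriers are in electronic energy in the gas phase. Next, from B3LYP-D3(BJ)/def2-SVP to PBE0-D3(BJ)/def2-SVP//B3LYP-D3(BJ)/def2-SVP the barrier, counted from the separated molecules, moves by 0.2 kcal/mol: the two values count as about the same; both barriers are in electronic energy in the gas phase. Then from B3LYP-D3(BJ)/def2-SVP to ωB97X-D/def2-SVP//B3LYP-D3(BJ)/def2-SVP the barrier, counted from the separated molecules, rises by 3.8 kcal/mol; both barriers are in electronic energy in the gas phase.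

What does a surrounding continuum do to the barrier? At B3LYP-D3(BJ)/def2-SVP, in electronic energy, a conductor-like polarizable continuum model of acetonitrile in place of the gas phase raises the barrier, counted from the separated molecules, by 2.3 kcal/mol. Next, at B3LYP-D3(BJ)/def2-SVP, in electronic energy, the SMD (solvation model based on density) continuum model of acetonitrile in place of the gas phase raises the barrier, counted from the separated molecules, by 1.3 kcal/mol. Then at B3LYP-D3(BJ)/def2-SVP, in electronic energy, a conductor-like polarizable continuum model of toluene in place of the gas phase raises the barrier, counted from the separated molecules, by 1.3 kcal/mol. Finally, at B3LYP-D3(BJ)/def2-SVP, in electronic energy, the SMD (solvation model based on density) continuum model of toluene in place of the gas phase moves the barrier, counted from the separated molecules, by 0.3 kcal/mol: the two values count as about the same.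

Where does the step lead? The path has a reaction energy of -69.6 kcal/mol at B3LYP-D3(BJ)/def2-SVP in the gas phase, in electronic energy, between the minima at the two ends of the path. It also has a reaction energy of -71.0 kcal/mol at ωB97M-V/def2-TZVP//B3LYP-D3(BJ)/def2-SVP in the gas phase, in electronic energy, between the minima at the two ends of the path. The step has a reaction energy of -76.7 kcal/mol at ωB97M-V/def2-TZVP//B3LYP-D3(BJ)/def2-SVP in the gas phase, in electronic energy, between the separate, relaxed molecules of the two sides. The blind forecast of -60.0 kcal/mol for the reaction energy in electronic energy between the separate, relaxed molecules of the two sides at ωB97M-V/def2-TZVP//B3LYP-D3(BJ)/def2-SVP in the gas phase lies 16.7 kcal/mol over the calculated value.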